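We begin with what the forecaster could see and what it could not: the drawn structures and the list of bonds that change were in view, and no computed number was. Here is what we all have on the board: `C(C([N+]([O-])=O)(CC[CH:9]=[O:6])CCC)CC.C1[C@@H]([C:5]([OH:2])=O)[N:10](CC1)[C:7]1=[CH:1]COCC1>>C(C[C@@H:9]([C@@H:1]1COCC/[C:7]1=[N+:10]1\[C@@H](CCC1)[C:5](=O)[O-:2])[OH:6])C([N+](=O)[O-])(CCC)CCC`. In kind, the step is an addition of a proline enamine to an aldehyde.

Let us read the drawing. C9 is the aldehyde carbon and carries O6. C1 and C7 share the ring double bond, and N10 of the proline ring stands on C7. H2 sits on O2 of the acid group, whose carbon is C5. Between the two sides of the arrow, C9-C1 forms, O6-H2 forms and H2-O2 breaks. In the product N10 and C7 are doubly bonded, C7-C1 has dropped to a single bond, N10 bears a positive charge, O2 belongs to a carboxylate, and O6 bears the former H2 as a hydroxyl group.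

The forecaster reasoned that the nitroalkyl substituent would stand too distant from C9 to impose much direct penalty. It expected the ring oxygen to lower the nucleophilicity of C1 slightly through induction. The forecaster judged that acid activation of the carbonyl would be very effective, because the moving proton should quench the charge separation. It expected the main cost to come from enamine distortion and the loss of conjugation at N10. The forecaster concluded that these points should give one definite figure for the barrier, even in the gas phase.

For the lengths, the forecaster argued that an alkoxide would be far more basic than a carboxylate, so O6 should pull the proton strongly as C9-C1 forms. It reasoned that separated charges would find no stabilisation in the gas phase, so the proton should move substantially at the saddle point. It pictured H2 nearly shared and slightly closer to O6 than to O2, with H2-O2 stretched beyond a normal hydroxyl length.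

Now to the calculation. The energies and coordinates were produced by OrbMol v2, which is a neural network potential. Counting starts at the complex of the two partners, with gas-phase electronic energy.

How high is the climb to the saddle point? The calculation comes to a barrier of 10.5 kcal/mol. The blind forecast of 11.0 kcal/mol for the barrier was 0.5 kcal/mol too high. Across the whole step we find a -2.2 kcal/mol reaction energy, between the minima at either end. The barrier starts from one conformer and arrangement of the partners, and a lower one may exist.

Next, the bonds at the saddle point. Bond orders are of Wiberg's kind, computed with GFN2-xTB. For the new carbon-carbon link we have C9-C1 measuring 1.96 Å at the saddle and C9-C1 with a bond order of 0.46. The product has C9-C1 measuring 1.57 Å at the end of the path. Around the new link, the enamine unit shows C7-C1 with a bond order of 1.31 at the transition state and N10-C7 with a bond order of 1.40. The carbonyl and the carboxyl group show C9-O6 with a bond order of 1.42 and O2-C5 with a bond order of 1.26.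

That leaves the proton. On the side of O6, the transition state has O6-H2 with a bond order of 0.18 and O6-H2 at 1.45 Å at the transition state. The guess of 1.17 Å for O6-H2 proved 0.28 Å too short. In the product we find O6-H2 measuring 1.00 Å at the product end of the path. On the side of O2, the reactants have H2-O2 at 0.98 Å in the path's first minimum. The saddle point has H2-O2 with a bond order of 0.65 in the transition structure and H2-O2 at 1.05 Å at the transition state. The guess of 1.25 Å for H2-O2 lay 0.20 Å too long. The potential aims to copy ωB97M-V/def2-TZVPD. To match DFT on similar steps, the energy of the saddle point was lowered by three tenths of a kcal/mol. The electronic energies hold no zero-point energy, while a hydrogen moves in this step.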